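Take this step as drawn, and ask yourselves which groups sit on the reacting atoms: `CC(=O)c1ccc[c:8]([N+:5]#[C-:7])c1>>CC(=O)c1ccc[c:8]([C:7]#[N:5])c1`. As drawn, from left to right, this step is a rearrangement of an isocyanide to a nitrile. What do you find on the left? You have a benzene ring with two substituents. Its ring carbon C8 carries the isocyano group, attached through N5. In that group N5 bears a formal plus charge, and the terminal carbon C7 bears a formal minus charge, with a triple bond joining the two atoms. C7 has N5 as its sole partner. What flanks C8 in the ring? On each side you see a ring carbon carrying one hydrogen. One of these two stands beside the ring carbon that holds the acetyl group, which makes the left-hand molecule a methyl ketone with its acetyl group meta to C8. And on the right? That molecule is a nitrile with no formal charges: its cyano group is attached to C8 through C7, and N5 is now the terminal atom. Which bond is new on the product side? C8-C7 forms. Which one is gone? C8-N5 breaks. C7 has two partners on the right, and N5 has one. By reaction energy is meant the difference between the reactant and the product, each at its lowest located minimum; the geometries come from B3LYP-D3(BJ)/def2-SVP and stay the same at both levels; electronic energies in the gas phase are used throughout. This step's reaction energy reads -19.2 kcal/mol at B3LYP-D3(BJ)/def2-SVP and -19.7 kcal/mol at ωB97M-V/def2-TZVP, a shift of -0.5 kcal/mol. Over 192 counted steps of this class, shifts run from -0.6 kcal/mol to -0.3 kcal/mol in eight cases of ten, with a median of -0.5 kcal/mol; this step is among those counted and lies inside that span. For a further step in this class, take 0.5 kcal/mol off its reaction energy at B3LYP-D3(BJ)/def2-SVP to estimate the one at ωB97M-V/def2-TZVP, allowing 0.2 kcal/mol (how far the span above reaches from its median); it is the shift's spread that the margin measures: how near either level comes to the true value is another matter. Worked on this step, -19.2 kcal/mol less 0.5 kcal/mol makes -19.7 kcal/mol: the value at ωB97M-V/def2-TZVP, to the tenth.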